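Look at the two structures with nothing else in hand. The forecaster thought at once of a hydrogen walking along a three-carbon unit. You can read the bookkeeping off the drawing yourself. The reactant is `[H]/N=[CH:3]/[CH:4]=[C:6](O)O` and the product is `N=[C:3]=[CH:4][CH:6](O)O`. H3 starts on C3, the carbon that carries the double bond to nitrogen. It ends on C6, the carbon that carries the two hydroxyl groups. C3-H3 breaks and C6-H3 forms. C4 sits between the two carbons, and the reacting atoms H3, C3, C4 and C6 close a ring of four atoms at the transition state.

What did the forecaster make of that ring? The forecaster reasoned that a hydrogen passing across an allylic frame in so tight a cycle would be orbitally unfavourable. It reasoned that the two hydroxyl groups would give the migration no help. The forecaster argued that these groups should stabilise the starting arrangement through conjugation, and that this conjugation would be lost in the product. The cumulated product was expected to lie above the reactant in energy. From an unfavourable cycle and a climb to a poorer product, the forecaster concluded that the barrier should be very large.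

And the geometry? The forecaster pictured the hydrogen close to midway between its two carbons. It reasoned that the saddle point should lean toward the product side, and that the new bond to C6 would already be the tighter of the two contacts. The forecaster judged that the transition state would be late.

Now you can turn to the calculation, beginning with the hydrogen itself. In the starting minimum the optimised structure has a C3-H3 distance of 1.12 Å at the reactant end of the path. How long is that bond at the top of the path? The saddle point shows a C3-H3 distance of 1.41 Å at the transition state. On the breaking bond, the forecast of 1.45 Å for C3-H3 came out 0.04 Å too long, which counts as a hit. Next comes the contact on the other side of the ring, and here the saddle point has a C6-H3 distance of 1.55 Å. The forecast of 1.42 Å for C6-H3 came out 0.13 Å too short, which counts as a hit. Still, the guess that the new bond to C6 would be the tighter of the two contacts does not hold: it is the longer one. For reference, once the hydrogen has arrived you find a C6-H3 distance of 1.11 Å at the product end of the path.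

How high is the climb? You need a convention for energies here: what follows is electronic energy at ωB97M-V/def2-TZVP on geometries from B3LYP-D3(BJ)/def2-SVP in the gas phase wherever nothing else is named, with each barrier counted from the minimum at the reactant end of the path. The geometry level itself yields a barrier of 71.5 kcal/mol in electronic energy above the minimum at the reactant end of the path at B3LYP-D3(BJ)/def2-SVP in the gas phase. A second functional on the same geometries returns a barrier of 74.8 kcal/mol in electronic energy above the minimum at the reactant end of the path at M06-2X/def2-TZVP//B3LYP-D3(BJ)/def2-SVP in the gas phase. The third functional brings a barrier of 73.6 kcal/mol in electronic energy above the minimum at the reactant end of the path at ωB97M-V/def2-TZVP//B3LYP-D3(BJ)/def2-SVP in the gas phase. As for the height, the blind forecast of 70.0 kcal/mol for the barrier in electronic energy above the minimum at the reactant end of the path at ωB97M-V/def2-TZVP//B3LYP-D3(BJ)/def2-SVP in the gas phase came out 3.6 kcal/mol too low. The two ends of the path are separated by a 15.2 kcal/mol reaction energy in electronic energy between the minima at the two ends of the path at ωB97M-V/def2-TZVP//B3LYP-D3(BJ)/def2-SVP in the gas phase.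

Where along the way does the saddle point stand? Lengths alone are a blunt measure of that, and bond orders serve you here; charges are IAO charges and bond orders are Wiberg bond orders in the IAO basis, at B3LYP-D3(BJ)/def2-SVP. At the saddle point the calculation finds a C3-H3 bond order of 0.46 at the transition state and a C6-H3 bond order of 0.37. The carbon frame shows a C4-C3 bond order of 1.50 and a C6-C4 bond order of 1.11. Counted as progress, C3-H3 has made 49% of its change in bond order, and C6-H3 has made 40% of its change in bond order. You can also take the mean: on average the two forming and breaking bonds stand at 45% of their change in bond order. Regarding the position on the path, the blind forecast that the transition state would be late does not hold: the transition state is central.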